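The ring to keep in view, in `Br[C:8]([CH:5]=[CH2:6])=[CH2:4].C[C:2](C(=O)C(F)(F)F)=[CH2:7]>>C[C@@:2]1(C(=O)C(F)(F)F)[CH2:6][CH:5]=[C:8](Br)[CH2:4][CH2:7]1`: at the saddle point the reacting atoms C2, C7, C4, C8, C5 and C6 form a ring of six. The step drawn here, read from left to right, is a Diels-Alder reaction.

Reading the structures, for my own later use. In `[CH2:6]=[CH:5][C:8](=[CH2:4])Br`, C8 carries the bromine and is double-bonded to C4, C5 is double-bonded to C6, and a single bond joins C5 and C8. In `[CH2:7]=[C:2](C)C(=O)C(F)(F)F`, C2 carries a methyl group and the trifluoroacetyl group and is double-bonded to C7. Two bonds form, C6-C2 and C4-C7. C6-C5, C8-C4 and C2-C7 each drop to a single bond, and C5-C8 rises to a double bond. The product `C[C@@:2]1(C(=O)C(F)(F)F)[CH2:6][CH:5]=[C:8](Br)[CH2:4][CH2:7]1` has a six-membered ring with C5-C8 as its one double bond, the bromine on C8, and both the methyl and the trifluoroacetyl groups on C2.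

This saddle point is the endo one, and s-cis at the carbonyl group on C2. It and the minima on both sides were optimised at B3LYP-D3(BJ)/def2-SVP, in gas phase. Every other level here is a single point on those geometries. Open questions: how high is the barrier at the geometry's own level, and how far does the number differ at B3LYP-D3(BJ)/6-31G(d) and at ωB97M-V/def2-TZVP? And what reaction energy does each level give?

What follows is electronic energy at B3LYP-D3(BJ)/def2-SVP in the gas phase, with each barrier counted from the separated molecules, wherever nothing else is named. Swapping one basis set for another comes up to start with: going from B3LYP-D3(BJ)/def2-SVP to B3LYP-D3(BJ)/6-31G(d)//B3LYP-D3(BJ)/def2-SVP, in electronic energy in the gas phase, moves the barrier, counted from the separated molecules, by 0.4 kcal/mol: the two values count as about the same. Then a different functional with a different basis set: going from B3LYP-D3(BJ)/def2-SVP to ωB97M-V/def2-TZVP//B3LYP-D3(BJ)/def2-SVP, in electronic energy in the gas phase, raises the barrier, counted from the separated molecules, by 8.1 kcal/mol.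

Now the barriers themselves for this one saddle point: with the saddle point and the minima on both sides kept as optimised at B3LYP-D3(BJ)/def2-SVP, the barrier in electronic energy above the separated molecules in the gas phase comes to 7.8 kcal/mol at B3LYP-D3(BJ)/def2-SVP, 7.4 kcal/mol at B3LYP-D3(BJ)/6-31G(d) and 15.9 kcal/mol at ωB97M-V/def2-TZVP.

What lies between the separated reactants and the closed ring of the product? At the geometry's own level the calculation gives a -44.9 kcal/mol reaction energy at B3LYP-D3(BJ)/def2-SVP in the gas phase, in electronic energy, between the separate, relaxed molecules of the two sides. The next entry for this step is a -45.0 kcal/mol reaction energy at B3LYP-D3(BJ)/6-31G(d)//B3LYP-D3(BJ)/def2-SVP in the gas phase, in electronic energy, between the separate, relaxed molecules of the two sides. The list for the product closes with a -45.8 kcal/mol reaction energy at ωB97M-V/def2-TZVP//B3LYP-D3(BJ)/def2-SVP in the gas phase, in electronic energy, between the separate, relaxed molecules of the two sides.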